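I start with what is drawn. `O=[C:6]=[CH:8]F` has a fluorine on C8. C8 is double-bonded to C6, and C6 carries a terminal oxygen. `[O:4]=[CH:9]C1CC1` has a cyclopropyl group on C9, and C9 is double-bonded to O4. So each partner brings one double bond. The product `O=[C:6]1[O:4][C@H:9](C2CC2)[C@H:8]1F` holds a four-membered ring. That ring runs C6, C8, C9, O4, with the fluorine still on C8 and the cyclopropyl group still on C9.

Now I read off the bond changes. Two bonds form, C8-C9 and C6-O4. C8-C6 drops to a single bond, and C9-O4 drops to a single bond.

Here I turn to what a forecaster expected from the structures alone. The forecaster reasoned that C6 would be the most electron-poor atom in either reactant. It reasoned that the lone pair on O4 would go to C6 at the outset. The forecaster argued that the fluorine on C8 would raise the electrophilicity of C6. So C6-O4 was expected to change before C8-C9. The forecaster thought the termini C8 and C9 would have to rotate into register after that contact. The forecaster expected that the path would run in two stages. A charge-transfer association would come first, and ring closure would come next. The forecaster judged that the aldehyde oxygen would be a weak nucleophile with no Lewis acid present, and it guessed a barrier height from that. The forecaster concluded that the transition state would be central, with the carbon-oxygen bond largely formed and the carbon-carbon bond only beginning.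

Now I walk the path from the reactant end to the product end. For the energies I fix one convention: unless something else is named, an energy here is an electronic energy at B3LYP-D3(BJ)/def2-SVP in the gas phase, and a barrier is counted from the complex of the two partners. For the bonds I fix a second: the bond orders are of Wiberg's kind, in the IAO basis. I watch the two bonds that form, and I stop at one point on the climb. In the calculation, at 26% of the stretch of the path in which the bonds change the electronic energy at B3LYP-D3(BJ)/def2-SVP in the gas phase is 21.2 kcal/mol above the complex of the two partners, with C8-C9 at 2.59 Å (bond order 0.12), C6-O4 at 1.75 Å (0.40).

Next I want the summit. Where is it? On the computed path, the transition state lies at 38% of the stretch of the path in which the bonds change. How high is it? The calculation gives a 23.2 kcal/mol barrier in electronic energy above the complex of the two partners at B3LYP-D3(BJ)/def2-SVP in the gas phase. Beside it stands a 25.4 kcal/mol barrier in electronic energy above the complex of the two partners at ωB97M-V/def2-TZVP//B3LYP-D3(BJ)/def2-SVP in the gas phase. For the height, the blind forecast of 25.0 kcal/mol for the barrier in electronic energy above the complex of the two partners at B3LYP-D3(BJ)/def2-SVP in the gas phase lies 1.8 kcal/mol over the calculated value and counts as a hit. As to the summit's place on the path, the blind forecast that the transition state would be central holds: judged by how far the bond changes have come, the transition state is central.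

Now I compare the two forming bonds at the summit. At the transition state, C6-O4 is further along than C8-C9. Then I take the midpoint of each bond's change over the whole stretch. Computed along the path, C6-O4 reaches half of its change at 35% of the stretch of the path in which the bonds change, and C8-C9 reaches half of its change at 54% of that stretch. On the sequence of the two: the blind forecast that C6-O4 would change before C8-C9 along the path has the numbers leaning its way: they put C6-O4 ahead, though not by enough on every measure for a firm call.

The calculation carries me on towards the product end, and I keep my eye on the same two bonds. Then, at 75% of the stretch of the path in which the bonds change the electronic energy at B3LYP-D3(BJ)/def2-SVP in the gas phase is 6.7 kcal/mol above the complex of the two partners, with C8-C9 at 1.94 Å (bond order 0.73), C6-O4 at 1.41 Å (0.91).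

One question remains. What shape does the whole path have? The blind forecast that the path would run in two stages does not hold: the path has a single stage.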